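`CO[C@@H:4]1[CH:1]=[CH:6][O:5]1`

A: Four bonds change here, O5-C4, O5-C6, C1-C4 and C6-C1, in `CO[C@@H:4]1[CH:1]=[CH:6][O:5]1>>CO/[CH:4]=[CH:1]/[CH:6]=[O:5]`.

B: Which of them breaks, and what becomes of the others?

A: O5-C4 breaks. O5-C6 rises to a double bond, C1-C4 rises to a double bond, and C6-C1 drops to a single bond.

B: Walk me through the atoms as drawn.

A: The reactant has a four-membered ring, with the methoxy group on C4. In the product C4 keeps that group and is doubly bonded to C1, while C6 has become the carbonyl carbon, doubly bonded to O5. The ring is gone and an open chain is left.

B: What class of step is that?

A: As drawn, from left to right, this step is a four-electron ring opening of a 2H-oxete.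

B: Where was the saddle point located?

A: The saddle point and the minima on both sides were optimised at B3LYP-D3(BJ)/def2-SVP. Two other levels are single points on those geometries, B3LYP/6-31G(d) and PBE0-D3(BJ)/def2-SVP.

B: Then two questions stay open. How high is the barrier to this opening, and how far does the number differ from level to level?

A: Barriers are counted from the reactant at its lowest located minimum; unless something else is named they are given in electronic energy, in the gas phase, at B3LYP-D3(BJ)/def2-SVP.

B: What does the first single point do to the barrier?

A: Set against B3LYP-D3(BJ)/def2-SVP, B3LYP/6-31G(d)//B3LYP-D3(BJ)/def2-SVP moves the barrier, counted from the reactant at its lowest located minimum, by 0.2 kcal/mol, which counts as about the same, both in electronic energy in the gas phase.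

B: And the second single point?

A: Set against B3LYP-D3(BJ)/def2-SVP, PBE0-D3(BJ)/def2-SVP//B3LYP-D3(BJ)/def2-SVP raises the barrier, counted from the reactant at its lowest located minimum, by 3.0 kcal/mol, both in electronic energy in the gas phase.

B: Those are shifts. Where do the barriers themselves stand, starting from the level of the geometry?

A: For this step the calculation gives a 10.3 kcal/mol barrier in electronic energy above the reactant at its lowest located minimum at B3LYP-D3(BJ)/def2-SVP in the gas phase. The first single point comes out at a 10.1 kcal/mol barrier in electronic energy above the reactant at its lowest located minimum at B3LYP/6-31G(d)//B3LYP-D3(BJ)/def2-SVP in the gas phase. The second single point comes out at a 13.3 kcal/mol barrier in electronic energy above the reactant at its lowest located minimum at PBE0-D3(BJ)/def2-SVP//B3LYP-D3(BJ)/def2-SVP in the gas phase.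

B: And the two ends of the step? What separates the open chain from the four-membered ring in energy?

A: In the same order of levels, the optimised structures have a reaction energy of -32.2 kcal/mol in electronic energy between the separate, relaxed molecules of the two sides at B3LYP-D3(BJ)/def2-SVP in the gas phase. The first single point yields a reaction energy of -32.0 kcal/mol in electronic energy between the separate, relaxed molecules of the two sides at B3LYP/6-31G(d)//B3LYP-D3(BJ)/def2-SVP in the gas phase. The second single point yields a reaction energy of -27.8 kcal/mol in electronic energy between the separate, relaxed molecules of the two sides at PBE0-D3(BJ)/def2-SVP//B3LYP-D3(BJ)/def2-SVP in the gas phase.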